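The question is where the transition state lies when an alkyne and a sulfenic acid combine, how high it stands, and how the bonds change along the path. The answer starts at the reactant end of the path, with the two partners as drawn: `C[C:6]#[C:2]C.C[S:8][OH:5]>>C/[CH:6]=[C:2](\C)[S@@:8](C)=[O:5]`. The step drawn here, read from left to right, is a syn addition of a sulfenic acid to an alkyne over five centres, giving the vinyl sulfoxide.

On the left stands the alkyne, with C6 and C2 joined by a triple bond and a methyl group on each of these two carbons. Beside it stands the sulfenic acid, in which S8 carries a methyl group and O5, and O5 carries H5. On the right there is one molecule. C6 now holds the former H5 and its methyl group, C2 holds S8 and its methyl group, and C6-C2 is drawn as a double bond. S8 keeps its methyl group and is doubly bonded to O5, which has lost H5. Two bonds form, C6-H5 and C2-S8, and one breaks, O5-H5. So H5 passes from O5 to C6, and S8 becomes bonded to C2, in the same step. All the drawn changes of bonding sit on the atoms C6, C2, S8, O5 and H5, and the methyl groups stay where they are.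

Two conventions are needed to follow these atoms along the path. In what follows, energies are given in electronic energy at B3LYP-D3(BJ)/def2-SVP in the gas phase, unless something else is named, and a barrier is counted from the complex of the two partners. Likewise, bond orders are Wiberg bond orders in the IAO basis.

The atoms to watch are H5, with its two partners O5 and C6, and S8, with its partner C2. In the calculation, 26% of the way along the stretch of the path in which the bonds change the electronic energy at B3LYP-D3(BJ)/def2-SVP in the gas phase lies 16.4 kcal/mol above the complex of the two partners; C6-H5 measures 1.73 Å (bond order 0.14), C2-S8 measures 2.57 Å (0.16), O5-H5 measures 1.02 Å (0.72).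

Where does the transition state lie? The transition state lies at 45% of the stretch of the path in which the bonds change.

How high does it stand? The computed path has a barrier of 21.1 kcal/mol above the complex of the two partners, in electronic energy at B3LYP-D3(BJ)/def2-SVP in the gas phase. Beside it stands a barrier of 23.9 kcal/mol above the complex of the two partners, in electronic energy at ωB97M-V/def2-TZVP//B3LYP-D3(BJ)/def2-SVP in the gas phase.

Do O5-H5 and C6-H5 change together or one after the other? Along the path O5-H5 and C6-H5 change together, and at the transition state, O5-H5 and C6-H5 are about equally far along.

Then the same three bonds, C6-H5, C2-S8 and O5-H5, come up once more. Further on, 96% of the way along the stretch of the path in which the bonds change the electronic energy at B3LYP-D3(BJ)/def2-SVP in the gas phase lies 4.9 kcal/mol below the complex of the two partners; C6-H5 measures 1.10 Å (bond order 0.86), C2-S8 measures 1.93 Å (0.79), O5-H5 measures 1.85 Å (0.07). The path goes on beyond the point at 96% of that stretch: the energy there is still 7.6 kcal/mol above the minimum at the product end of the path. The calculation gives a -12.5 kcal/mol reaction energy between the minima at the two ends of the path, in electronic energy at B3LYP-D3(BJ)/def2-SVP in the gas phase. The def2-SVP basis is too small for the bonds of oxidised sulfur. B3LYP-D3(BJ)/def2-SVP puts this step's reaction energy too high: on the same geometries ωB97M-V/def2-TZVP gives -20.7 kcal/mol.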